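The forecaster thought of a charged adduct on seeing `CC(C)[C:4](C)=[O+:7][BH-:9](C)C>>CC(C)[C@@H:4](C)[O:7][B:9](C)C`. As drawn, from left to right, this step is a hydride shift from boron to carbon in the Lewis adduct of a borane and a carbonyl compound. In the reactant, O7 carries a formal positive charge and B9 a formal negative charge. B9 bears two methyl groups and H9, and it is bonded to O7, which is double-bonded to C4. C4 bears a methyl group and an isopropyl group. In the product, the former H9 is bonded to C4, which is now a stereocentre. O7 links C4 to B9, and no formal charge remains. H9-C4 forms and B9-H9 breaks, while C4-O7 drops to a single bond.

The forecaster reasoned that the bond from O7 to the anionic boron would make C4 strongly electrophilic. It reasoned that H9 on that boron would be strongly hydridic. The forecaster argued that the boron-oxygen bond would already hold the two reacting ends at the right distance, and it expected no approach penalty. The forecaster thought the B9-H9 bond weak and polarised toward hydrogen, and it judged the partial loss of that bond to be a main cost of the step. The methyl and isopropyl groups on C4 were thought to reduce the electrophilicity of C4 slightly. The methyl groups on boron were thought to raise the hydricity a little. The forecaster judged the step facile. The forecaster reasoned that the product would relieve the charge separation of the reactant, and it expected a strongly exothermic step. Since the step should be exothermic and the hydride very reactive, an early transition state would be expected. At that point B9-H9 would be stretched only modestly from its normal length. H9-C4 should still be long, well beyond its final value. The forecaster inferred one value for the barrier and one for each of these two distances.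

Energies come next. What follows is electronic energy at ωB97M-V/def2-TZVP on geometries from B3LYP-D3(BJ)/def2-SVP in the gas phase wherever nothing else is named, with each barrier counted from the minimum at the reactant end of the path. The shift of H9 from B9 to C4 requires a 10.7 kcal/mol barrier in electronic energy above the minimum at the reactant end of the path at ωB97M-V/def2-TZVP//B3LYP-D3(BJ)/def2-SVP in the gas phase. The blind forecast of 10.0 kcal/mol for the barrier in electronic energy above the minimum at the reactant end of the path at ωB97M-V/def2-TZVP//B3LYP-D3(BJ)/def2-SVP in the gas phase was 0.7 kcal/mol too low, which counts as a hit. The step as a whole comes with a -40.6 kcal/mol reaction energy in electronic energy between the minima at the two ends of the path at ωB97M-V/def2-TZVP//B3LYP-D3(BJ)/def2-SVP in the gas phase.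

The geometry of the saddle point is the next question, beginning with the new bond. The path ends with H9-C4 measuring 1.10 Å at the product end of the path and passes through H9-C4 measuring 1.97 Å at the transition state. The forecast of 1.45 Å for H9-C4 was 0.52 Å too short. On the boron side the path starts from B9-H9 measuring 1.23 Å at the reactant end of the path and reaches B9-H9 measuring 1.26 Å at the transition state. The forecast of 1.38 Å for B9-H9 was 0.12 Å too long.

Distances alone leave open how the electrons have moved, and for that the analysis turns to bond orders and charges. Bond orders are Wiberg bond orders in the IAO basis and charges are IAO charges, at B3LYP-D3(BJ)/def2-SVP. The saddle-point structure carries a bond order of 0.09 for H9-C4 at the transition state and a bond order of 0.81 for B9-H9. Around O7 the structure has a bond order of 1.44 for C4-O7 and a bond order of 0.47 for B9-O7. For the migrating hydrogen, the charges pair H9 with a charge of -0.07 e at the reactant end of the path with H9 with a charge of -0.04 e at the transition state. At the receiving carbon the pair is C4 with a charge of 0.42 e at the reactant end of the path and C4 with a charge of 0.45 e at the transition state. The boron side has B9 with a charge of 0.08 e at the reactant end of the path and B9 with a charge of 0.14 e at the transition state.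

How far have the drawn bond changes come at the saddle point? H9-C4 has made 9% of its change in bond order, and B9-H9 has made 14% of its change in bond order. The two forming and breaking bonds have made 11% of their change in bond order on average. The step shows a synchronicity of 0.77 at the transition state. Along the path the bonds change in one stage. The blind forecast that the transition state would be early holds: the transition state is early.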